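The dipole `[CH:6]#[N+:5][NH-:7]` is a chain of three atoms: C6, which bears one hydrogen, the central N5 with a formal positive charge, and N7, which bears one hydrogen and a formal negative charge. The alkyne `[CH:2]#[C:1]COC` has a methoxymethyl group on C1 and a hydrogen on C2.

Which bonds must be made? C6-C1 forms and N7-C2 forms, so the substituted alkyne carbon joins the dipole carbon and a five-membered ring closes, `COCc1cn[nH]c1`.

How high should the climb be? The forecaster reasoned that the unsubstituted dipole is reactive toward alkynes. It thought that the electronics would favour joining the dipole carbon to the unsubstituted alkyne carbon, so that the orientation drawn here should cost somewhat more than the other one. The forecaster judged that the methoxymethyl group would change little.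

How much energy should be set free? The forecaster argued that trading pi bonds for two sigma bonds in an aromatic ring should release much energy, and that the loss of the dipole's separated charges should add to it.

Before any energy is quoted, its convention: what follows is electronic energy at ωB97M-V/def2-TZVP on geometries from B3LYP-D3(BJ)/def2-SVP in the gas phase wherever nothing else is named, with each barrier counted from the separated molecules.

For the saddle point, whose reacting atoms form a ring of five atoms, the calculation finds a barrier in electronic energy above the separated molecules at ωB97M-V/def2-TZVP//B3LYP-D3(BJ)/def2-SVP in the gas phase that comes to 8.4 kcal/mol. On the height of the climb, the blind forecast of 12.5 kcal/mol for the barrier in electronic energy above the separated molecules at ωB97M-V/def2-TZVP//B3LYP-D3(BJ)/def2-SVP in the gas phase lies 4.1 kcal/mol over the calculated value.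

Between the two sides of the step lies a reaction energy of -111.3 kcal/mol in electronic energy between the separate, relaxed molecules of the two sides at ωB97M-V/def2-TZVP//B3LYP-D3(BJ)/def2-SVP in the gas phase. The blind forecast of -76.0 kcal/mol for the reaction energy in electronic energy between the separate, relaxed molecules of the two sides at ωB97M-V/def2-TZVP//B3LYP-D3(BJ)/def2-SVP in the gas phase lies 35.3 kcal/mol over the calculated value.

What do the other levels make of the same geometries? Set side by side, the barrier in electronic energy above the separated molecules in the gas phase, always with the saddle point and the minima on both sides as optimised at B3LYP-D3(BJ)/def2-SVP, comes to 5.4 kcal/mol at B3LYP-D3(BJ)/def2-SVP, 7.9 kcal/mol at M06-2X/6-311+G(d,p), 8.6 kcal/mol at ωB97X-D/6-311+G(d,p), 8.0 kcal/mol at ωB97X-D/def2-SVP and 8.4 kcal/mol at ωB97M-V/def2-TZVP.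

Each can also be stated against the geometry's own level. For one functional, in electronic energy in the gas phase, the change from B3LYP-D3(BJ)/def2-SVP to M06-2X/6-311+G(d,p)//B3LYP-D3(BJ)/def2-SVP raises the barrier, counted from the separated molecules, by 2.5 kcal/mol. With another, in electronic energy in the gas phase, the change from B3LYP-D3(BJ)/def2-SVP to ωB97X-D/def2-SVP//B3LYP-D3(BJ)/def2-SVP raises the barrier, counted from the separated molecules, by 2.6 kcal/mol. Finally, in electronic energy in the gas phase, the change from B3LYP-D3(BJ)/def2-SVP to ωB97X-D/6-311+G(d,p)//B3LYP-D3(BJ)/def2-SVP raises the barrier, counted from the separated molecules, by 3.2 kcal/mol.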